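`[cH:10]1[cH:2][n:1][n:5][cH:7][n:9]1.CC(C)/[CH:4]=[CH:8]/C>>CC(C)[C@@H:4]1[C@H:7]2[N:5]=[N:1][C@H:2]([CH:10]=[N:9]2)[C@H:8]1C`

`[cH:10]1[cH:2][n:1][n:5][cH:7][n:9]1.C/[CH:8]=[CH:4]/Sc1ccccc1>>C[C@H:8]1[C@@H:2]2[CH:10]=[N:9][C@@H:7]([N:5]=[N:1]2)[C@@H:4]1Sc1ccccc1`

As drawn, from left to right, either reaction is a Diels-Alder reaction of an azine with an alkene or allene.

One group separates the two structures: C4 of the alkene carries an isopropyl group in the isopropyl member and a phenylthio group, attached through sulfur, in the phenylthio member. Everything else in the two drawings is shared. The azine in both is a triazine, a six-membered ring. Its atoms run C2, N1, N5, C7, N9, C10 around the ring, with N1, N5 and N9 as the nitrogens. The alkene in both has its double bond between C4 and C8, and C8 carries a methyl group. Two bonds form, C2-C8 and C7-C4, joining the ring atoms C2 and C7 to the two alkene carbons. No bond breaks in the reaction as drawn. C8-C4 drops to a single bond. In the ring, N1-N5 and C10-N9 each rise to a double bond, while C2-N1, N5-C7, C10-C2 and C7-N9 each drop to a single bond. The changed group stands directly on a reacting atom: C4 gains a bond to C7. Each product is a bicyclic compound in which C2 and C7 are the bridgeheads, linked through N1-N5, through C10-N9 and through C8-C4.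

For either member a barrier is the height above the separated molecules; both media are asked on one set of geometries, optimised in the gas phase; gaps of 1.0 kcal/mol or less are left uncalled; electronic energy and the level B3LYP-D3(BJ)/def2-SVP hold for every barrier here.

For the isopropyl member the barrier in the gas phase is 16.9 kcal/mol, for the phenylthio member it is 17.2 kcal/mol: the two lie 0.3 kcal/mol apart, too close to call.

In a conductor-like polarizable continuum model of acetonitrile one finds a barrier of 16.8 kcal/mol for the isopropyl member and of 18.1 kcal/mol for the phenylthio member: the isopropyl member has the lower one, by 1.3 kcal/mol.

Set against the gas phase, the conductor-like model of acetonitrile moves the isopropyl member's barrier by -0.1 kcal/mol and the phenylthio member's by +0.9 kcal/mol; the gap, the phenylthio member's barrier less the isopropyl member's, goes from +0.3 kcal/mol to +1.3 kcal/mol: a move of 1.0 kcal/mol.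

With 406 pairs of 314 reactions of this class counted, by size, the median move is 1.1 kcal/mol for a barrier and 0.7 kcal/mol for a gap, and eight gaps of ten move by 1.4 kcal/mol or less; where the gap is called in the gas phase, in 254 pairs, the order holds in the conductor-like model of acetonitrile in 192, turns in 5 and is too close to call in 57; this pair is one of those counted.

Where a further pair of the class comes in, carry the gap over from the gas phase to the conductor-like model of acetonitrile unchanged and allow 1.4 kcal/mol, which covers eight cases of ten; the barriers themselves move somewhat further: 1.1 kcal/mol in the median against 0.7 kcal/mol, less than twice as far; how true the continuum model is lies outside these numbers.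

This pair's own move of the gap, 1.0 kcal/mol, lies within the 1.4 kcal/mol of eight in ten; in the gas phase the two are too close to call; in the conductor-like model of acetonitrile the isopropyl member has the lower barrier.

How often such an estimate holds was counted on some computed cases of the class; for further cases it may hold less often.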